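`CC[N+:9](=[CH2:5])[O-:7].N#C/[CH:3]=[CH:6]\C#N`

Let us start at the board with the ring of five atoms in which the bonds change. Going round it, we pass C5, N9, O7, C6 and C3, and come back to C5. Three of these atoms sit in one molecule and two in the other, so the ring has two gaps, one between C5 and C3 and one between O7 and C6.

We write the whole reaction out as drawn: `CC[N+:9](=[CH2:5])[O-:7].N#C/[CH:3]=[CH:6]\C#N>>CC[N:9]1[CH2:5][C@H:3](C#N)[C@H:6](C#N)[O:7]1`. As drawn, from left to right, this step is a 1,3-dipolar cycloaddition of a nitrone to an alkene.

On the left stands `[CH2:5]=[N+:9]([O-:7])CC`. Its N9 carries an ethyl group and a formal positive charge, O7 carries a formal negative charge, and C5 is a methylene end joined to N9 by a double bond. Next to it stands `N#C/[CH:3]=[CH:6]\C#N`, where C3 and C6 share a double bond and each bears one cyano group, the two groups drawn on the same side. On the right, `CC[N:9]1[CH2:5][C@H:3](C#N)[C@H:6](C#N)[O:7]1` has a closed ring of five atoms, with the ethyl group still on N9 and one cyano group each on C3 and C6.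

Reading the two sides against each other, two bonds form: C5-C3 and O7-C6. C5-N9 drops to a single bond, and C3-C6 drops to a single bond. We follow the exo path, with the cyano group as the reference.

Up in the corner of the board we note the setting, unless another is named: electronic energy, B3LYP-D3(BJ)/def2-SVP, the gas phase, with a barrier measured from the complex of the two partners. We also note that the bond orders are of Wiberg's kind, in the IAO basis.

Now we walk along the path from the reactant end, with our eyes on the two gaps, C5-C3 and O7-C6. For these two, the point at 27% of the stretch of the path in which the bonds change has an electronic energy at B3LYP-D3(BJ)/def2-SVP in the gas phase of 7.0 kcal/mol above the complex of the two partners, with 2.52 Å for C5-C3 (bond order 0.13), 2.31 Å for O7-C6 (0.15).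

Where does the transition state lie? The transition state comes at 55% of the stretch of the path in which the bonds change.

How high is that saddle point? The calculation finds a barrier of 12.6 kcal/mol above the complex of the two partners, in electronic energy at B3LYP-D3(BJ)/def2-SVP in the gas phase, and beside it stands a barrier of 15.1 kcal/mol above the complex of the two partners, in electronic energy at ωB97M-V/def2-TZVP//B3LYP-D3(BJ)/def2-SVP in the gas phase.

How far along is the transition state by bond order? The two forming bonds have made 43% of their change in bond order at the transition state, on average: by that measure (under 40% early, over 60% late) it is central; where it lies on the way, in per cent of the stretch, is another measure. Along the path the bonds change in one stage.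

Beyond the saddle point we turn back to the same two labels on the board, C5-C3 and O7-C6. There, the point at 74% of the stretch of the path in which the bonds change has an electronic energy at B3LYP-D3(BJ)/def2-SVP in the gas phase of 6.6 kcal/mol above the complex of the two partners, with 1.82 Å for C5-C3 (bond order 0.74), 1.87 Å for O7-C6 (0.62).

The point at 74% of that stretch is not the path's end: its energy stands 20.5 kcal/mol above the minimum at the product end of the path. The calculation assigns the step as drawn a -13.9 kcal/mol reaction energy between the minima at the two ends of the path, in electronic energy at B3LYP-D3(BJ)/def2-SVP in the gas phase.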